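What does this step do to its atoms, and how far can its result be carried to a further step of the same class?

Let us go slowly, and begin with the drawing and with what stands at the atoms that react: `FC(F)(F)[C:4]([CH:3]=[C:5]=[O:2])=[O:8].C[C:1](c1cccc(C(F)(F)F)c1)=[O:10]>>C[C@@:1]1(c2cccc(C(F)(F)F)c2)[O:8][C:4](C(F)(F)F)=[CH:3][C:5](=[O:2])[O:10]1`.

The step drawn here, read from left to right, is a [4+2] cycloaddition of an alpha-oxoketene with a carbonyl compound to a 1,3-dioxin-4-one.

On the left stand two separate molecules. In the first, C4 is a ketone carbon: it bears a trifluoromethyl group, has a double bond to O8 and is joined by a single bond to C3. C3 carries one hydrogen and is joined to C5, the central carbon of the ketene unit, which has double bonds to both C3 and O2. The second molecule is a ketone as well. Its carbonyl carbon C1 bears a methyl group and a phenyl ring with a trifluoromethyl group in the meta position, and it has a double bond to O10.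

On the right stands one molecule, `C[C@:1]1(c2cccc(C(F)(F)F)c2)[O:10][C:5](=[O:2])[CH:3]=[C:4](C(F)(F)F)[O:8]1`, and it holds a six-membered ring with two oxygen atoms in it. Two bonds are new on this side: O8-C1 forms, and C5-O10 forms. No pair of atoms bonded on the left comes apart. O8-C4 drops to a single bond, C1-O10 drops to a single bond, and C3-C5 drops to a single bond, while C4-C3 rises to a double bond. C1 now bears four different groups, the methyl group, the aryl ring, O8 and O10, and it is drawn with one definite configuration. C5 has O10 in the ring and O2 as a double-bonded oxygen outside it.

All energies are electronic energies in the gas phase; one set of geometries, optimised at B3LYP-D3(BJ)/def2-SVP, serves both levels; reaction energies are differences between the separate, relaxed molecules of the two sides.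

For this step the calculation gives a reaction energy of -18.3 kcal/mol at B3LYP/def2-SVP and of -25.5 kcal/mol at B3LYP-D3(BJ)/def2-SVP: a shift of -7.2 kcal/mol.

Within the class, over 473 counted steps, the same change of level shifts the reaction energy by -6.1 kcal/mol in the median, by -7.6 kcal/mol to -4.3 kcal/mol in eight of ten; this step is among those counted and lies inside that span.

On a further step of the class, take 6.1 kcal/mol off the value at B3LYP/def2-SVP, and the result estimates that step's reaction energy at B3LYP-D3(BJ)/def2-SVP, allowing 1.8 kcal/mol (how far that span reaches from its median); the margin is on the shift between the two levels alone, not on how accurate either level is.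

Worked on this step, -18.3 kcal/mol less 6.1 kcal/mol makes -24.4 kcal/mol, where B3LYP-D3(BJ)/def2-SVP gives -25.5 kcal/mol, 1.1 kcal/mol away, inside the margin.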